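Groups on the reacting atoms as drawn, in `CC(=O)c1ccc([C:3](=[CH2:4])[N-:1][N+:6]#[C:2]C)cc1>>CC(=O)c1ccc([C:3]2=[N:1][N:6]=[C:2](C)[CH2:4]2)cc1`: an aryl ring on C3, a methyl group on C2, two hydrogens on C4, and no substituent on N1 or N6. The step drawn here, read from left to right, is a 1,5-electrocyclisation of an N-vinyl nitrile imine.

The reactant is an open chain of five reacting atoms, running C4, C3, N1, N6, C2. C4 is a terminal methylene end, double-bonded to C3. Besides C4 and N1, C3 carries the aryl ring, a phenyl ring with an acetyl group para to C3. N1 bears the formal negative charge and is single-bonded to both C3 and N6. N6 bears the formal positive charge and is triple-bonded to C2, and C2 has the methyl group as its one other neighbour. The two formal charges sit on adjacent nitrogens, and the molecule as a whole is neutral. The acetyl group, the phenyl ring and the methyl group keep all their own bonds as drawn.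

The two ends of the chain join: C2-C4 forms. C3-C4 drops to a single bond. N1-C3 rises to a double bond. C2-N6 is a triple bond as drawn in the reactant and a double bond in the product. No bond breaks in the drawing. The product carries no formal charges, and what is new in it is a five-membered ring of three carbons and two nitrogens, with two carbon-nitrogen double bonds and a ring methylene between the carbon bearing the methyl group and the carbon bearing the aryl ring.

Electronic energies in the gas phase, barriers from the reactant at its lowest located minimum; both levels on geometries from B3LYP-D3(BJ)/def2-SVP. At M06-2X/def2-TZVP this step's barrier is 18.5 kcal/mol, at ωB97M-V/def2-TZVP 14.6 kcal/mol: a move by -3.9 kcal/mol. Eight of ten of the 100 steps of its class computed alike show a move between -5.1 kcal/mol and -3.7 kcal/mol, with a median of -4.1 kcal/mol: this step lies inside that span. The barrier at M06-2X/def2-TZVP with the class's median added came within 1.0 kcal/mol of the barrier at ωB97M-V/def2-TZVP in eight of ten or more of these steps: allow for as much on a next step of the class. For this step the sum is 14.4 kcal/mol and the barrier at ωB97M-V/def2-TZVP 14.6 kcal/mol: 0.2 kcal/mol apart, within the allowance; without the median added the miss is 3.9 kcal/mol; this step is one of the 100 steps counted.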